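Start with the bonds that have to change, and read them off the two molecules in front of you. In `COc1cccc(/[C:1](C)=[S+:9]/[O-:2])c1`, C1 is double-bonded to S9, and S9 carries O2, with a positive formal charge on S9 and a negative one on O2. In `FC(F)(F)[C:6]#[CH:5]`, the triple bond C5-C6 joins C5, which carries a hydrogen, to C6, which carries the trifluoromethyl group. How many bonds must form? Two: C1 has to bond to one alkyne carbon and O2 to the other. Meanwhile C1-S9 drops to a single bond and C5-C6 drops to a double bond. S9 stays between C1 and O2, so a five-membered ring closes.

Where is the fork? It lies in the alkyne, whose two carbons are different, and you can pair them with C1 and O2 in two ways. On the substituted carbon at oxygen path, C1-C5 forms and O2-C6 forms, which gives `COc1cccc([C@@:1]2(C)[CH:5]=[C:6](C(F)(F)F)[O:2][S:9]2)c1`. On the substituted carbon at carbon path, C1-C6 forms and O2-C5 forms, which gives `COc1cccc([C@@]2(C)SOC=C2C(F)(F)F)c1`. Compare the atom maps of the two reactions: `COc1cccc(/[C:1](C)=[S+:9]/[O-:2])c1.FC(F)(F)[C:6]#[CH:5]>>COc1cccc([C@:1]2(C)[S:9][O:2][C:6](C(F)(F)F)=[CH:5]2)c1` against `COc1cccc(/[C:1](C)=[S+:9]/[O-:2])c1.FC(F)(F)[C:6]#[CH:5]>>COc1cccc([C@@:1]2(C)[S:9][O:2][CH:5]=[C:6]2C(F)(F)F)c1`. In both products the trifluoromethyl group stands on C6.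

That leaves three questions open. What do the two transition states look like? How high is each barrier? And in what respects do the two transition states differ?

Take the substituted carbon at oxygen path. At its transition state the reacting atoms C1, S9, O2, C6 and C5 form a ring of five atoms. The optimised structure has lengths of 2.26 Å for C1-C5 and 2.08 Å for O2-C6 at the transition state of the substituted carbon at oxygen path. How far have these bonds come? To answer that you need a measure, and bond orders are Wiberg bond orders in the IAO basis, at B3LYP-D3(BJ)/def2-SVP. With that measure, the two forming bonds have made 30% of their change in bond order on average at the transition state of the substituted carbon at oxygen path.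

Now the other pairing. Its transition state again has a ring of five reacting atoms, this time with C6 facing C1 and C5 facing O2. The calculation finds lengths of 2.42 Å for C1-C6 and 1.97 Å for O2-C5 at the transition state of the substituted carbon at carbon path. In bond order, the two forming bonds have made 29% of their change in bond order on average.

So you have two structures. What does it take to reach each one? You need a convention for the energies before any of them can be compared: barriers are counted from the separated molecules; unless something else is named they are given in electronic energy, in the gas phase, at ωB97M-V/def2-TZVP//B3LYP-D3(BJ)/def2-SVP. Now put the two paths on that footing: going from the substituted carbon at carbon path to the substituted carbon at oxygen path raises the barrier in electronic energy above the separated molecules at ωB97M-V/def2-TZVP//B3LYP-D3(BJ)/def2-SVP in the gas phase by 2.2 kcal/mol, from 16.7 kcal/mol to 18.9 kcal/mol. That gives you the verdict on the two pairings: the substituted carbon at carbon path is favoured over the substituted carbon at oxygen path, of the paths computed.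

What separates the two transition states? Begin with overall progress: the mean share of their change in bond order that the two forming bonds have made at the transition state of the substituted carbon at carbon path, 29%, and that at the transition state of the substituted carbon at oxygen path, 30%, are about the same. Next, how evenly do the two new bonds share the work on each path? For that question, the synchronicity at the transition state of the substituted carbon at carbon path, 0.85, is smaller than that at the transition state of the substituted carbon at oxygen path, 0.96. And where do these saddle points stand on the way from the reactants to the products? In the calculation, the transition state is early in both paths.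

Now turn to the two products, the five-membered rings you drew at the start. For these, the reaction energy in electronic energy between the separate, relaxed molecules of the two sides at ωB97M-V/def2-TZVP//B3LYP-D3(BJ)/def2-SVP in the gas phase on the substituted carbon at oxygen path, -52.0 kcal/mol, is higher than that on the substituted carbon at carbon path, -54.4 kcal/mol. Finally, set a second pair of barriers beside the gap you already have, and judge for yourself what you make of the two: the barrier in electronic energy above the separated molecules at B3LYP-D3(BJ)/def2-SVP in the gas phase on the substituted carbon at carbon path, 6.2 kcal/mol, is lower than that on the substituted carbon at oxygen path, 10.0 kcal/mol.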